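`Fc1cccc([C:5]#[N+:8][O-:4])c1.C[C:7]#[C:2]Br>>C[c:7]1[c:5](-c2cccc(F)c2)[n:8][o:4][c:2]1Br`

`Fc1cccc([C:5]#[N+:8][O-:4])c1.CO[C:2]#[C:7]C>>CO[c:2]1[o:4][n:8][c:5](-c2cccc(F)c2)[c:7]1C`

Taken from left to right as drawn, each of the two reactions is a 1,3-dipolar cycloaddition of a nitrile oxide to an alkyne.

One swap between the two: the bromo member has a bromine atom on C2 of the alkyne, and the methoxy member has a methoxy group there, bonded through its oxygen. Left-hand side, both members: two separate molecules. One is the nitrile oxide, with C5, N8 and O4 in a row and a fluorophenyl ring on C5, the fluorine meta to that attachment; N8 carries a formal plus charge and O4 a formal minus charge. The other is the alkyne, with a methyl group on C7 and the varied group on C2. Right-hand side: one neutral molecule, a five-membered ring running C5, N8, O4, C2, C7 and back to C5. C5-C7 and O4-C2 are the two new bonds. Nothing is cut apart: every pair of atoms bonded on the left-hand side is still bonded on the right-hand side. Neither triple bond is left, though, and the two formal charges are gone. C5-N8 and C7-C2 can be drawn as double bonds in the ring. Place of the varied group: on the left-hand side it sits directly on C2, one end of the alkyne triple bond. On the right-hand side it sits on that same atom, now a ring carbon, and C2 is the carbon end of the new bond O4-C2.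

Which member has the lower, that is the more negative, reaction energy is said only for differences above 1.0 kcal/mol; either member's reaction energy is a difference between the separate, relaxed molecules of the two sides: right-hand side less left-hand side; structures are not part of the comparison: reactants and products are the gas-phase ones in both media; neither the kind of energy nor the level changes: each number is an electronic reaction energy at B3LYP-D3(BJ)/def2-SVP.

In the gas phase the bromo member shows a reaction energy of -80.5 kcal/mol, the methoxy member one of -88.5 kcal/mol; the methoxy member's reaction energy is the lower of the two, by 8.0 kcal/mol.

The bromo member's reaction energy in a conductor-like polarizable continuum model of toluene amounts to -79.5 kcal/mol, the methoxy member's to -87.5 kcal/mol; the two differ by 8.0 kcal/mol, with the methoxy member the lower.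

The difference, the methoxy member's reaction energy less the bromo member's, is itself a reaction energy: that of a formal exchange, the methoxy member's reaction run forwards and the bromo member's run backwards.

On going from the gas phase to the conductor-like model of toluene the reaction energy of the bromo member shifts by +1.0 kcal/mol, the one of the methoxy member by +1.0 kcal/mol: the difference stays at -8.0 kcal/mol, the same to the tenth.

For this class the count runs over 245 pairs, which draw on 172 reactions: a pair's difference changes by a median of 0.2 kcal/mol, against 1.2 kcal/mol for a reaction energy alone, both as sizes; in eight pairs out of ten the change is 0.4 kcal/mol or less; a lower member can be named in the gas phase in 156 pairs: in the conductor-like model of toluene the same member is lower in 147, the other in none, and the call is too close in 9; the pairs counted for the class include this pair.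

For one more pair from the class, estimate the difference in the conductor-like model of toluene by the one in the gas phase; eight times out of ten the two lie within 0.4 kcal/mol; in 147 of the 156 ranked pairs the lower member stays the same; a difference changes by 0.2 kcal/mol in the median, a reaction energy on its own shifts by 1.2 kcal/mol: at least twice as much; whether the continuum model is right in itself, these counts do not say.

The rule holds exactly here: the difference is the same to the tenth at both settings; the ranking is the same both times: the methoxy member lies lower in the gas phase and in the conductor-like model of toluene.

How often such an estimate holds was counted on some computed cases of the class; for further cases it may hold less often.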